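Notes to self on the fluorobutadiene plus nitroethene cycloaddition. Start with what the drawings show. The diene `F[C:7]([CH:2]=[CH2:4])=[CH2:6]` is a chain of four carbons, C4, C2, C7, C6, with methylene groups at both ends. The fluorine sits on C7, an inner carbon, and C6 is the terminus next to it; C4 is the terminus next to the plain C2. The alkene partner `O=[N+]([O-])[CH:5]=[CH2:3]` carries the nitro group on C5, and C3 is an unsubstituted methylene end.

The fork is a matter of which end meets which. On the para paths C4-C5 forms and C6-C3 forms, giving `O=[N+]([O-])[C@@H:5]1[CH2:4][CH:2]=[C:7](F)[CH2:6][CH2:3]1`. On the meta paths C4-C3 forms and C6-C5 forms, giving `O=[N+]([O-])[C@H:5]1[CH2:3][CH2:4][CH:2]=[C:7](F)[CH2:6]1`. Either way the product is a cyclohexene in which C2-C7 rises to a double bond while C4-C2, C7-C6 and the alkene bond of the nitro partner each become single. Each regiochemistry comes in an endo and an exo version, which makes four paths, and at every transition state the reacting atoms form a ring of six atoms.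

What would one say from the structures alone? The forecaster reasoned that the nitro group makes the alkene the electron-accepting partner. It thought that C3 should carry the larger share of the empty orbital. The forecaster argued that the lone pairs of fluorine would feed into the diene and enlarge the filled orbital at C6. The best match would then pair C6 with C3, and the forecaster expected that both para paths would have barriers below both meta paths. Within each pair the forecaster expected that endo would lie below exo, through closer contact of the nitro group with the diene, and that this gap would be the smaller of the two.

Geometry first, in the order endo para, exo meta, endo meta, exo para. A convention for later: bond orders are Wiberg bond orders in the IAO basis, at B3LYP-D3(BJ)/def2-SVP. The endo para saddle point shows 2.48 Å for C4-C5 and 2.11 Å for C6-C3 at the transition state of the endo para path, where C4-C5 has covered 23% of the way to its product bond order and C6-C3 has covered 43% of the way to its product bond order. For the exo meta path the optimised structure has 2.10 Å for C4-C3 and 2.44 Å for C6-C5 at the transition state of the exo meta path; C4-C3 has covered 42% of the way to its product bond order, and C6-C5 has covered 26% of the way to its product bond order. Its endo sibling is built this way: C6-C5 at the transition state of the endo meta path, 2.41 Å, is longer than C4-C3, 2.13 Å. In the exo para structure, C6-C3 at the transition state of the exo para path, 2.08 Å, is shorter than C4-C5, 2.50 Å, and C6-C3 is further along than C4-C5 at the transition state of the exo para path. As for the position along the path, the transition state is early in all four paths.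

Now the energies, and the convention for them: what follows is electronic energy at ωB97M-V/def2-TZVP on geometries from B3LYP-D3(BJ)/def2-SVP in the gas phase wherever nothing else is named, with each barrier counted from the separated molecules. On the ranking of the four barriers: the blind forecast that the barriers would rise in the order the endo para path, the exo para path, the endo meta path and the exo meta path holds as far as the calculation tells them apart: in rising order of the barrier in electronic energy above the separated molecules at ωB97M-V/def2-TZVP//B3LYP-D3(BJ)/def2-SVP in the gas phase: the exo para path, 16.1 kcal/mol, and the endo para path, 16.2 kcal/mol, about the same; the endo meta path, 17.5 kcal/mol, and the exo meta path, 17.5 kcal/mol, about the same. The whole spread comes to a range of 1.4 kcal/mol between the lowest and the highest value of the barrier in electronic energy above the separated molecules at ωB97M-V/def2-TZVP//B3LYP-D3(BJ)/def2-SVP in the gas phase in the series. Between the regiochemistries, the barrier in electronic energy above the separated molecules at ωB97M-V/def2-TZVP//B3LYP-D3(BJ)/def2-SVP in the gas phase of the endo meta path lies 1.4 kcal/mol above that of the exo para path. Within the para pair, the barrier in electronic energy above the separated molecules at ωB97M-V/def2-TZVP//B3LYP-D3(BJ)/def2-SVP in the gas phase of the endo para path and that of the exo para path lie 0.1 kcal/mol apart, which counts as about the same. The products come next: in rising order of the reaction energy in electronic energy between the separate, relaxed molecules of the two sides at ωB97M-V/def2-TZVP//B3LYP-D3(BJ)/def2-SVP in the gas phase: the endo para path, -50.8 kcal/mol, and the exo para path, -50.8 kcal/mol, and the endo meta path, -50.2 kcal/mol, and the exo meta path, -50.2 kcal/mol, about the same. For the para pair the calculation leaves it at this: the exo para path and the endo para path lie too close to name a winner.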